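Notes on this one, groups at the reacting atoms straight from the drawing, `Clc1ccccc1[C:2]([CH2:8][CH2:1][CH:5]=[CH2:7])=[CH2:9]>>Clc1ccccc1[C:2](=[CH2:8])[CH2:9][CH2:7][CH:5]=[CH2:1]`: C2 carries a chlorophenyl group, its chlorine on the ring carbon next to the one bonded to C2. The other five reacting carbons bear hydrogens alone. C9 and C7 are terminal methylene ends, C8 and C1 are methylene groups inside the chain, and C5 is an alkene carbon with one hydrogen. C8 and C9 are the two reacting carbons bonded to C2, the carbon with the aryl group on it. The reactant is one open-chain molecule, `Clc1ccccc1[C:2]([CH2:8][CH2:1][CH:5]=[CH2:7])=[CH2:9]`, and the six reacting carbons are connected in the sequence C9, C2, C8, C1, C5, C7. As drawn, C2-C9 and C7-C5 are the double bonds, and C8-C2, C1-C8 and C5-C1 are the single bonds between them.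

The step drawn here, read from left to right, is a Cope rearrangement.

Now the bonds, read across the arrow. C7-C9 forms, a new bond between the two terminal methylene ends. C1-C8 breaks, which opens the chain between its two inner methylene groups. C5-C1 rises to a double bond and C8-C2 rises to a double bond. C7-C5 drops to a single bond and C2-C9 drops to a single bond. All six changes belong to the same step. Roles swap at the ends of the chain: C1 starts as an inner methylene group and ends as a terminal one, and C7 starts as a terminal methylene end and ends as an inner one. C8 and C9 trade places on C2 the same way: C8 becomes the terminal methylene of the double bond at C2, and C9 becomes the inner methylene group that now links C2 to C7. The chlorophenyl group stays on C2 throughout, and its chlorine stays where it was. Drawn without labels, the product `C=CCCC(=C)c1ccccc1Cl` is the same structure as the reactant `C=CCCC(=C)c1ccccc1Cl`: the labels are all that tell the two sides apart. At the saddle point the reacting atoms form a ring of six atoms, in a boat shape.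

A bond's progress is the share made of its change in Wiberg bond order from end to end of the path; the energies, electronic, in the gas phase, at B3LYP-D3(BJ)/def2-SVP, count from the minimum at the reactant end of the path. The step has a barrier of 38.6 kcal/mol and a reaction energy of +3.2 kcal/mol. The saddle point in numbers: C7-C9 2.16 Å (bond order 0.44) and C1-C8 2.17 Å (bond order 0.43).

The 509 steps of its class, computed alike, have a median of 49% for how far the two forming and breaking bonds have come at the saddle point, and eight of ten lie between 47% and 53%; here it is 51% on the mean: this step lies inside that span. Cut in two at their median reaction energy, -2.0 kcal/mol, these steps part so: the half with the lower reaction energies has its saddle points at a median of 48%, the other half at 50%: in this class the bonds have come less far at the saddle points of the steps with the lower reaction energies; this step is of the half with the higher reaction energies. Beside two other classes computed alike, from the most downhill on, each with its median reaction energy and the median of how far the bonds have come at its saddle points: 123 steps of the kind a 1,3-dipolar cycloaddition of an azomethine ylide to an alkyne: -67.2 kcal/mol, 21%; 165 steps of the kind a hetero-Diels-Alder reaction of a heterodiene with an alkene: -29.0 kcal/mol, 35%; this step's own class, 509 steps: -2.0 kcal/mol, 49%. In this step's class the bonds have come within 4 points of the class's median in eight of ten or more of the steps: so much to allow for on a next step of the class; less far the lower that next step's reaction energy.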